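`CC(=O)[N-:7][N+:4](C)=[CH2:5].O=C[CH:3]=[CH2:6]`

I start with the groups on the reacting atoms. All four members share one partner, `[CH2:5]=[N+:4](C)[N-:7]C(C)=O`. In it, N7 carries the acetyl group and a formal negative charge. N4 carries a methyl group and a formal positive charge. C5 is a bare methylene end, double-bonded to N4. The other partner is a monosubstituted alkene. Its C6 is a methylene end, and its C3 carries the group that varies. That group sits directly on a reacting atom, in the formyl member `C=CC=O`, the nitro member `C=C[N+](=O)[O-]`, the cyano member `C=CC#N` and the methyl member `C=CC`.

Now I write down what must change, and I use the formyl member as my drawing: `CC(=O)[N-:7][N+:4](C)=[CH2:5].O=C[CH:3]=[CH2:6]>>CC(=O)[N:7]1[N:4](C)[CH2:5][CH2:6][C@H:3]1C=O`. Two bonds form, C5-C6 and N7-C3. C5-N4 drops to a single bond. C6-C3 drops to a single bond. The drawn product holds a five-membered ring of two nitrogens and three carbons. The varying group ends up on a ring carbon beside the acetyl-bearing nitrogen.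

Next I sort the groups as drawn. The formyl, nitro and cyano groups each have a multiple bond at the atom attached to C3. The methyl group has none. The attached atom is carbon in the formyl, cyano and methyl members. It is nitrogen in the nitro member. I keep those two sortings in mind.

What should the group do to the barrier? The forecaster reasoned that the filled orbital of the shared partner would do the work and that the barrier would fall as the alkene became more electron-poor. It judged that the nitro group would be the strongest acceptor and would give the lowest barrier. The forecaster expected that the formyl member would come next and stay close behind. It thought that the cyano group would withdraw less strongly than a carbonyl and would come third. The forecaster argued that the methyl group would be a weak donor and that its member would have the highest barrier by a clear margin.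

Now I need energies. What follows is electronic energy at ωB97M-V/def2-TZVP on geometries from B3LYP-D3(BJ)/def2-SVP in the gas phase wherever nothing else is named, with each barrier counted from the separated molecules. The members are compared by their exo transition states, and the endo ones are left out. The blind forecast that the barriers would rise in the order the nitro member, the formyl member, the cyano member and the methyl member holds as far as the calculation tells them apart: in rising order of the barrier in electronic energy above the separated molecules at ωB97M-V/def2-TZVP//B3LYP-D3(BJ)/def2-SVP in the gas phase: the nitro member, 6.2 kcal/mol; the formyl member, 8.9 kcal/mol, and the cyano member, 9.3 kcal/mol, about the same; the methyl member, 11.2 kcal/mol. The calculation leaves a range of 5.0 kcal/mol between the lowest and the highest value of the barrier in electronic energy above the separated molecules at ωB97M-V/def2-TZVP//B3LYP-D3(BJ)/def2-SVP in the gas phase in the series.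

I move on to the reaction energies. In the calculation, in rising order of the reaction energy in electronic energy between the separate, relaxed molecules of the two sides at ωB97M-V/def2-TZVP//B3LYP-D3(BJ)/def2-SVP in the gas phase: the nitro member, -52.5 kcal/mol; the methyl member, -50.9 kcal/mol; the formyl member, -48.7 kcal/mol; the cyano member, -45.0 kcal/mol. Does the reaction energy go along with the barrier here? Among the four members, in three of the five pairs that differ in both, the lower barrier in electronic energy above the separated molecules at ωB97M-V/def2-TZVP//B3LYP-D3(BJ)/def2-SVP in the gas phase goes with the lower reaction energy between the separate, relaxed molecules of the two sides, in the other two with the higher: the two do not go one way together.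

Now I look inside the transition states. The bond orders are of Wiberg's kind, in the IAO basis, at B3LYP-D3(BJ)/def2-SVP. The transition state is early in all four members. On average the two forming bonds stand at 28% of their change in bond order at the transition state of the formyl member, and on average the two forming bonds stand at 27% of their change in bond order at the transition state of the nitro member. On average the two forming bonds stand at 27% of their change in bond order at the transition state of the cyano member, and on average the two forming bonds stand at 31% of their change in bond order at the transition state of the methyl member.

How evenly do the two new bonds develop? I find a synchronicity of 0.68 at the transition state of the formyl member, beside a synchronicity of 0.65 at the transition state of the nitro member. At the transition state of the formyl member, C5-C6 is further along than N7-C3, and at the transition state of the nitro member, C5-C6 is further along than N7-C3. The remaining two members show a synchronicity of 0.72 at the transition state of the cyano member and a synchronicity of 0.82 at the transition state of the methyl member.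

I finish with the geometry. The optimised structures give 2.15 Å for C5-C6 and 2.44 Å for N7-C3 at the transition state of the formyl member, and also 2.14 Å for C5-C6 and 2.40 Å for N7-C3 at the transition state of the nitro member. For the remaining two I find 2.18 Å for C5-C6 and 2.39 Å for N7-C3 at the transition state of the cyano member, and 2.20 Å for C5-C6 and 2.36 Å for N7-C3 at the transition state of the methyl member. Does the C5-C6 distance go along with the barrier? Among the four members, in every pair that differs in both, the lower barrier in electronic energy above the separated molecules at ωB97M-V/def2-TZVP//B3LYP-D3(BJ)/def2-SVP in the gas phase goes with the shorter C5-C6 distance at the transition state; in two further pairs the barrier differs though that distance does not.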